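`N#CC[N:6]=[N+:7]=[N-:2].C1CC1[CH:8]=[CH2:4]>>N#CC[N:6]1[N:7]=[N:2][C@@H:8](C2CC2)[CH2:4]1` Read off the drawing, an azide carrying a cyanomethyl group meets a terminal alkene that bears a cyclopropyl ring. Two bonds form, N6-C4 and N2-C8, and they close a five-membered ring holding three nitrogen atoms and two carbon atoms. In the calculation the reactant end of the path is one complex in which the two partners lie side by side.

In the order reactant end of the path, transition state, product end, the bonds that change have these Wiberg orders (IAO basis, at B3LYP-D3(BJ)/def2-SVP): N6-C4 0.00, 0.33, 0.98; N2-C8 0.00, 0.33, 0.96; N6-N7 1.50, 1.38, 1.11; C4-C8 1.94, 1.54, 0.98; N7-N2 2.34, 2.13, 1.85. The synchronicity at the transition state is 0.99: it is counted only over the bonds that form or break (N6-C4 and N2-C8), not over those that only change their order, and 1 would mean that all of them have gone through the same share of their change in bond order. In the mode that belongs to the single imaginary frequency of 399i cm-1 at the transition state, N2-C8 and N6-C4 share the stretching of the two forming bonds about evenly: 51% and 49%.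

The IAO charges on the labelled atoms, at B3LYP-D3(BJ)/def2-SVP, in e, again at the reactant end of the path, the transition state and the product end: N6 -0.29, -0.21, -0.12; N7 0.34, 0.18, -0.03; N2 -0.15, -0.14, -0.17; C4 -0.31, -0.25, -0.18; C8 -0.12, -0.13, -0.03. N7 is the central nitrogen of the azide, drawn with a formal positive charge and flanked by the two other nitrogen atoms of that group; on the way to the transition state N7 has become more negative by 0.16 e: the largest such shift among the labelled atoms. Most of the shift in charge on the labelled atoms comes after the transition state. Both changing bonds of the azide unit end at N7, the atom that the product drawing shows without formal charge, doubly bonded to one ring nitrogen and singly bonded to the other. The Wiberg orders of an atom's own changing bonds, summed at the reactant end of the path, then at the transition state, then at the product end: N7 (N6-N7 and N7-N2): 3.84, 3.51, 2.96, with a value at the transition state that is neither its lowest nor its highest by as much as 0.10. For the approach of the azide group to the vinyl group, the computed profile has a barrier in electronic energy above the separated molecules at ωB97M-V/def2-TZVP//B3LYP-D3(BJ)/def2-SVP in the gas phase that comes to 19.3 kcal/mol.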